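What do people mean by "the barrier" of this step, when one saddle point can be quoted with several numbers?

Look at the step as drawn, `Fc1ccccc1C[C:3]#[CH:1].C[S:8][OH:9]>>C[S@:8]([C:3](Cc1ccccc1F)=[CH2:1])=[O:9]`, and at what sits on the reacting atoms. C1 is the end carbon of the alkyne and bears one hydrogen. C3 bears a methylene group, which links it to a benzene ring with a fluorine beside the point of attachment. S8 bears a methyl group and O9, and O9 bears H9. Reading across, C1-H9 forms, C3-S8 forms and O9-H9 breaks, and on the right C1 carries two hydrogens.

The step drawn here, read from left to right, is a syn addition of a sulfenic acid to an alkyne over five centres, giving the vinyl sulfoxide.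

So what is open? How high does the saddle point stand above the complex of the two partners? How far does that figure move with the kind of energy, and how far with the level of theory? Every number below belongs to this one saddle point; only the bookkeeping differs.

Let us begin with a convention: energies are given in electronic energy at ωB97M-V/def2-TZVP//B3LYP-D3(BJ)/def2-SVP in the gas phase, unless something else is named, and a barrier is counted from the complex of the two partners. On that footing, the calculation finds an 18.9 kcal/mol barrier above the complex of the two partners, in electronic energy at ωB97M-V/def2-TZVP//B3LYP-D3(BJ)/def2-SVP in the gas phase.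

Now take the kinds of energy one at a time. Next comes zero-point energy, with a 16.4 kcal/mol barrier above the complex of the two partners, in electronic energy with zero-point energy at ωB97M-V/def2-TZVP//B3LYP-D3(BJ)/def2-SVP in the gas phase. Enthalpy brings a 15.4 kcal/mol barrier above the complex of the two partners, in enthalpy at ωB97M-V/def2-TZVP//B3LYP-D3(BJ)/def2-SVP in the gas phase. Free energy then comes out as a 17.9 kcal/mol barrier above the complex of the two partners, in free energy (harmonic, 1 atm) at ωB97M-V/def2-TZVP//B3LYP-D3(BJ)/def2-SVP in the gas phase.

The treatment of low modes after Grimme places the entropy of each vibration between that of a harmonic oscillator and that of a free rotor, the softer the vibration the closer to the rotor, while zero-point energy and enthalpy stay harmonic. That treatment yields a 17.4 kcal/mol barrier above the complex of the two partners, in free energy (low modes after Grimme, 1 atm) at ωB97M-V/def2-TZVP//B3LYP-D3(BJ)/def2-SVP in the gas phase.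

Switching the standard state, the harmonic treatment shows a 17.9 kcal/mol barrier above the complex of the two partners, in free energy (harmonic, 1 M) at ωB97M-V/def2-TZVP//B3LYP-D3(BJ)/def2-SVP in the gas phase. The treatment of low modes on that same standard state shows a 17.4 kcal/mol barrier above the complex of the two partners, in free energy (low modes after Grimme, 1 M) at ωB97M-V/def2-TZVP//B3LYP-D3(BJ)/def2-SVP in the gas phase.

Now turn to the level of theory. Keeping the structures of the saddle point and of the minima on both sides as B3LYP-D3(BJ)/def2-SVP gave them, the barrier in electronic energy above the complex of the two partners in the gas phase is 16.1 kcal/mol at B3LYP-D3(BJ)/def2-SVP, 15.1 kcal/mol at B3LYP-D3(BJ)/def2-TZVP, 19.4 kcal/mol at M06-2X/def2-TZVP, 19.4 kcal/mol at ωB97X-D/def2-SVP and 18.9 kcal/mol at ωB97M-V/def2-TZVP.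

Take each in turn against the level that supplied the geometries. To begin, in electronic energy in the gas phase, the change from B3LYP-D3(BJ)/def2-SVP to B3LYP-D3(BJ)/def2-TZVP//B3LYP-D3(BJ)/def2-SVP moves the barrier, counted from the complex of the two partners, by 1.0 kcal/mol, which counts as about the same. Next in line, in electronic energy in the gas phase, the change from B3LYP-D3(BJ)/def2-SVP to M06-2X/def2-TZVP//B3LYP-D3(BJ)/def2-SVP raises the barrier, counted from the complex of the two partners, by 3.3 kcal/mol. And then, in electronic energy in the gas phase, the change from B3LYP-D3(BJ)/def2-SVP to ωB97X-D/def2-SVP//B3LYP-D3(BJ)/def2-SVP raises the barrier, counted from the complex of the two partners, by 3.3 kcal/mol.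

Where does the step lead? The same path shows a -18.1 kcal/mol reaction energy between the minima at the two ends of the path, in electronic energy at B3LYP-D3(BJ)/def2-SVP in the gas phase. The step ends with a -25.5 kcal/mol reaction energy between the minima at the two ends of the path, in electronic energy at ωB97M-V/def2-TZVP//B3LYP-D3(BJ)/def2-SVP in the gas phase.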